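`CC[C@@:5]1(c2cc(F)cc(F)c2)[CH2:3][C:1](=O)[O:4]1>>CC[C:5](c1cc(F)cc(F)c1)=[CH2:3].O=[C:1]=[O:4]`

`CC[C@@:5]1(C2OCCO2)[CH2:3][C:1](=O)[O:4]1>>CC[C:5](C1OCCO1)=[CH2:3].O=[C:1]=[O:4]`

One class holds both reactions shown: taken from left to right as drawn, either one is a loss of carbon dioxide from a beta-lactone ([2+2] cycloreversion to an alkene).

The 3,5-difluorophenyl member and the 1,3-dioxolan-2-yl member start from the same four-membered ring: C1 is the carbonyl carbon, joined to the ring oxygen O4 and to the methylene carbon C3, and C5 closes the ring between C3 and O4. C5 carries an ethyl group in each. The left-hand side of each reaction is this one beta-lactone molecule. The right-hand side is two molecules: carbon dioxide, which holds C1 and O4, and an alkene, which holds C3 and C5. Two bonds of the ring break, C3-C1 and C5-O4, and the ring is gone. C3-C5 rises to a double bond, and C3 becomes a methylene end. O4-C1 rises to a double bond, which gives carbon dioxide its second carbon-oxygen double bond. The one group that is changed sits on C5, directly on an atom whose bonds change. In the 3,5-difluorophenyl member it is a benzene ring with two fluorine atoms, joined to C5 through a ring carbon. In the 1,3-dioxolan-2-yl member it is a five-membered ring with two oxygen atoms, joined to C5 through the carbon between those oxygens. On the right-hand side the group sits on C5 of the alkene, at the double bond.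

Either member's reaction energy is a difference between the separate, relaxed molecules of the two sides: right-hand side less left-hand side; what is compared throughout is the reaction energy at B3LYP-D3(BJ)/def2-SVP in the gas phase; the same structures, optimised at B3LYP-D3(BJ)/def2-SVP, are used for both kinds of energy, and the harmonic frequencies come from that level; lower means further towards the negative; at 1.0 kcal/mol or less apart, two reaction energies are too close to call; the conditions behind a free energy are an ideal gas at 1 atm for each molecule, and 298.15 K; one molecule ends as two in both reactions: translation and rotation are gained at the cost of vibration, a gain of entropy that the free energy counts and the electronic energy does not.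

Taken in electronic energy, the reaction energy is -7.7 kcal/mol in the 3,5-difluorophenyl member's case and -3.4 kcal/mol in the 1,3-dioxolan-2-yl member's: the 3,5-difluorophenyl member is lower in reaction energy by 4.3 kcal/mol.

In free energy the 3,5-difluorophenyl member shows a reaction energy of -21.0 kcal/mol, the 1,3-dioxolan-2-yl member one of -17.6 kcal/mol; the 3,5-difluorophenyl member's reaction energy is the lower of the two, by 3.4 kcal/mol.

The difference, the 1,3-dioxolan-2-yl member's reaction energy less the 3,5-difluorophenyl member's, is what a formal exchange would cost or give: the 1,3-dioxolan-2-yl member's reaction forwards together with the 3,5-difluorophenyl member's backwards.

As the kind of energy changes, the 3,5-difluorophenyl member's reaction energy shifts by -13.3 kcal/mol, the 1,3-dioxolan-2-yl member's by -14.2 kcal/mol: the difference goes from +4.3 kcal/mol to +3.4 kcal/mol, a change of 0.9 kcal/mol.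

For this class the count runs over 196 pairs, which draw on 106 reactions: by size, reaction energies shift by 13.7 kcal/mol in the median and differences change by 0.4 kcal/mol; eight in ten differences change by no more than 0.7 kcal/mol; of 140 pairs with a lower member in electronic energy, that member is still the lower in free energy in 133, the other one in none, and the call is too close in 7; this pair is one of the pairs counted for the class.

On a further pair from this class, take the difference as it stands in electronic energy and use that value in free energy: eight pairs out of ten stay within 0.7 kcal/mol; in 133 of the 140 ranked pairs the lower member stays the same; single reaction energies are shifted at least twice as much, 13.7 kcal/mol against 0.4 kcal/mol in the median; the counts compare one setting with the other and give no verdict on the harmonic treatment.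

Held against that rule, this pair's difference changes by 0.9 kcal/mol, outside the rule's 0.7 kcal/mol; the 3,5-difluorophenyl member stays the lower member, in electronic energy and in free energy.

How often such an estimate holds was counted on some computed cases of the class; for further cases it may hold less often.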